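`CC(=O)[N-:5]/[N+:4](C)=[N:6]/C.C1CC1[C:8]#[CH:7]>>CC(=O)[N:5]1[N:4](C)[N:6](C)[C:8](C2CC2)=[CH:7]1`

`C/[N:6]=[N+:4](\C)[N-:5]C(=O)C(F)(F)F.C1CC1[C:8]#[CH:7]>>C[N:6]1[N:4](C)[N:5](C(=O)C(F)(F)F)[CH:7]=[C:8]1C1CC1`

Taken from left to right as drawn, the one reaction is a 1,3-dipolar cycloaddition of an azimine to an alkyne and so is the other.

Same in both: the alkyne, a terminal one with a cyclopropyl ring on C8 and a hydrogen on C7, and the azimine's chain of N5, N4 and N6, with a methyl group on N4 and another on N6. The left-hand side of the acetyl member and of the trifluoroacetyl member is two separate molecules, the azimine drawn with a formal plus on N4, a formal minus on N5 and a double bond N6-N4. The right-hand side of each is one molecule, a five-membered ring of N5, N4, N6, C8 and C7, with no formal charges drawn.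

New on the right: N6-C8 forms, and N5-C7 forms. So the methyl-bearing N6 ends up on the cyclopropyl-bearing carbon, and the acyl-bearing N5 on the carbon with the hydrogen. No bond is gone outright: N6-N4 drops to a single bond, and C8-C7 goes from triple to double as drawn.

The one change between the members is the group on N5: acetyl in the acetyl member, trifluoroacetyl in the trifluoroacetyl member. On both sides its carbonyl carbon sits directly on N5, an atom that gains a bond, and on the right N5 is the ring atom between N4 and C7. The atoms that differ, three hydrogens in the acetyl member and three fluorines in the trifluoroacetyl member, stand on the carbon one step beyond that carbonyl carbon.

Neither the kind of energy nor the level changes: each number is an electronic reaction energy at B3LYP-D3(BJ)/def2-SVP; in the solvent model no structure is relaxed again: reactants and products stand as optimised in the gas phase; reaction energies are ranked with their signs, the more negative being the lower, and not ranked at 1.0 kcal/mol or less apart; a reaction energy is, for both members, the difference between the separate, relaxed molecules of the two sides, left-hand side subtracted from right-hand side.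

The reaction energies in the gas phase are -67.2 kcal/mol (the acetyl member) and -65.9 kcal/mol (the trifluoroacetyl member); the difference comes to 1.3 kcal/mol, and the lower value belongs to the acetyl member.

The acetyl member's reaction energy in a conductor-like polarizable continuum model of acetonitrile amounts to -60.2 kcal/mol, the trifluoroacetyl member's to -56.8 kcal/mol; the acetyl member's reaction energy is the lower of the two, by 3.4 kcal/mol.

Run the trifluoroacetyl member's reaction forwards and the acetyl member's backwards, on paper: the energy of that exchange is the trifluoroacetyl member's reaction energy less the acetyl member's.

As the medium changes, the acetyl member's reaction energy shifts by +7.0 kcal/mol, the trifluoroacetyl member's by +9.1 kcal/mol; with its sign, the difference is +1.3 kcal/mol before and +3.4 kcal/mol after the change, 2.1 kcal/mol apart.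

In this class, where 570 pairs of 377 reactions are counted, the median shift of a reaction energy is 6.7 kcal/mol in size, the median change of a difference 1.4 kcal/mol; eight in ten differences change by 3.1 kcal/mol or less; of 447 pairs with a lower member in the gas phase, that member is still the lower in the conductor-like model of acetonitrile in 399, the other one in 4, and the call is too close in 44; this pair is part of that count.

For one more pair from the class, no correction is applied: the difference in the gas phase is taken over in the conductor-like model of acetonitrile, and eight times out of ten that misses by 3.1 kcal/mol or less; in 399 of the 447 ranked pairs the lower member stays the same; the 1.4 kcal/mol of a difference compares with 6.7 kcal/mol for a reaction energy on its own: at least double; the 3.1 kcal/mol reflects how the differences scatter, not how accurate the continuum model is.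

For this pair the rule is off by 2.1 kcal/mol, a miss within the 3.1 kcal/mol that covers eight pairs in ten; in the gas phase as in the conductor-like model of acetonitrile, the lower reaction energy belongs to the acetyl member.

How often such an estimate holds was counted on some computed cases of the class; for further cases it may hold less often.

On the same geometries the more reliable ωB97M-V/def2-TZVP gives gas-phase reaction energies of -65.8 kcal/mol for the acetyl member and -63.5 kcal/mol for the trifluoroacetyl member.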